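`C1CCC(C[S@@H+:3][SiH2-:2])C1>>C1CCC(C[S:3][SiH3:2])C1`

`COc1ccccc1C[S@@H+:3][SiH2-:2]>>COc1ccccc1C[S:3][SiH3:2]`

Read from left to right, both reactions drawn here are of one class: each is a shift of a hydrogen from sulfur to silicon in the Lewis adduct of a silylene with a single thiol molecule, the second half of the insertion into the S-H bond, computed in the gas phase.

One swap separates the two structures: the cyclopentyl member has a cyclopentyl ring where the 2-methoxyphenyl member has a 2-methoxyphenyl ring. Everything else is shared. In each reactant S3 has three bonds, to a methylene carbon, to Si2 and to H3, and it carries a positive formal charge. Si2 carries a negative formal charge and two hydrogens of its own. Bond changes, the same in both: Si2-H3 forms, S3-H3 breaks. Now where the swapped group sits: on the methylene carbon, which is bonded to S3. That puts it on no reacting atom but on a neighbour of one; the methylene carbon stands in between. The cyclopentyl ring is five saturated carbons, attached through one of them. The 2-methoxyphenyl ring is a benzene ring attached through one ring carbon, with its methoxy group on the adjacent ring carbon. Both products are neutral, with no formal charges left: S3 has two bonds, to the methylene carbon and to Si2, and Si2 has three hydrogens, the former H3 among them.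

The zero of both barriers is the reactant at its lowest located minimum; two barriers that lie 1.0 kcal/mol or less apart count as too close to call; the barriers are given at B3LYP-D3(BJ)/def2-SVP, in the gas phase, all of them; each structure is optimised at B3LYP-D3(BJ)/def2-SVP, and the harmonic frequencies are computed on it at the same level; 298.15 K and 1 atm, ideal gas, are the conditions of the free energies.

In electronic energy the calculation gives 16.4 kcal/mol for the cyclopentyl member and 17.0 kcal/mol for the 2-methoxyphenyl member: 0.6 kcal/mol apart, and so too close to call.

In free energy one finds a barrier of 12.8 kcal/mol for the cyclopentyl member and of 15.2 kcal/mol for the 2-methoxyphenyl member: the two lie 2.4 kcal/mol apart, and the cyclopentyl member has the lower barrier.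

From electronic energy to free energy the cyclopentyl member's barrier moves by -3.6 kcal/mol and the 2-methoxyphenyl member's by -1.8 kcal/mol; taken as the 2-methoxyphenyl member's barrier less the cyclopentyl member's, the gap is +0.6 kcal/mol in electronic energy and +2.4 kcal/mol in free energy, a move of 1.8 kcal/mol.

With 123 pairs of 117 reactions of this class counted, the median size of a barrier's move is 2.3 kcal/mol, that of a gap's move 0.4 kcal/mol; 0.9 kcal/mol or less is the move of eight gaps in ten; of the 50 pairs whose gap is called in electronic energy, the order in free energy is the same in 41, the reverse in none and too close to call in 9; this pair is among those counted.

Should a further pair of this class come up, carry the gap over from electronic energy to free energy unchanged and allow 0.9 kcal/mol, which covers eight cases of ten; a barrier by itself moves by 2.3 kcal/mol in the median, at least twice as far as a gap (0.4 kcal/mol); these numbers leave aside how near the harmonic treatment comes to the truth.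

Here the gap moves by 1.8 kcal/mol, which is beyond the allowance of 0.9 kcal/mol; too close to call in electronic energy, the pair's order is called in free energy: the cyclopentyl member has the lower barrier.

How often such an estimate holds was counted on some computed cases of the class; for further cases it may hold less often.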